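Question: on the structures optimised at B3LYP-D3(BJ)/def2-SVP, what barrier and what reaction energy does each level of theory give for the step below, and what shift separates each barrier from the value at that geometry's own level?

The diene `C[C:9](=[CH2:8])[C:5](F)=[CH2:6]` carries a methyl group on C9 and a fluorine on C5, and its two methylene ends are C8 and C6. The aldehyde `C1CC([CH:4]=[O:7])C1` carries a cyclobutyl group on C4, the carbon joined to O7 by a double bond. The product as drawn is `C[C:9]1=[C:5](F)[CH2:6][C@H:4](C2CCC2)[O:7][CH2:8]1`.

The step drawn here, read from left to right, is a hetero-Diels-Alder reaction of a diene with a heterodienophile.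

Reading the drawing, C6-C4 and C8-O7 are the two new bonds. C4-O7 drops to a single bond, as do C6-C5 and C9-C8, while C5-C9 rises to a double bond. At the saddle point the reacting atoms form a ring of six atoms, and the shape is exo, with cyclobutyl as the reference group. That saddle point and the minima on both sides were optimised at B3LYP-D3(BJ)/def2-SVP, and every other level below is a single point on those structures.

How high is the barrier at the level of the optimisation, and what reaction energy goes with it?

What follows is electronic energy at B3LYP-D3(BJ)/def2-SVP in the gas phase, with each barrier counted from the separated molecules, wherever nothing else is named.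

The calculation gives a 20.4 kcal/mol barrier above the separated molecules, in electronic energy at B3LYP-D3(BJ)/def2-SVP in the gas phase. For the step from end to end it finds a reaction energy of -29.4 kcal/mol between the separate, relaxed molecules of the two sides, in electronic energy at B3LYP-D3(BJ)/def2-SVP in the gas phase.

What happens when only the basis set differs? The single point in question is B3LYP-D3(BJ)/def2-TZVP. This treatment of the saddle point yields a 24.0 kcal/mol barrier above the separated molecules, in electronic energy at B3LYP-D3(BJ)/def2-TZVP//B3LYP-D3(BJ)/def2-SVP in the gas phase. The two sides of the step stand at a reaction energy of -21.5 kcal/mol between the separate, relaxed molecules of the two sides, in electronic energy at B3LYP-D3(BJ)/def2-TZVP//B3LYP-D3(BJ)/def2-SVP in the gas phase. From B3LYP-D3(BJ)/def2-SVP to B3LYP-D3(BJ)/def2-TZVP//B3LYP-D3(BJ)/def2-SVP the barrier, counted from the separated molecules, rises by 3.6 kcal/mol; both barriers are in electronic energy in the gas phase.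

The same basis set now goes with another functional, in M06-2X/def2-TZVP. Its single points come to a 26.2 kcal/mol barrier above the separated molecules, in electronic energy at M06-2X/def2-TZVP//B3LYP-D3(BJ)/def2-SVP in the gas phase. Between reactants and product the computed figure is a reaction energy of -28.9 kcal/mol between the separate, relaxed molecules of the two sides, in electronic energy at M06-2X/def2-TZVP//B3LYP-D3(BJ)/def2-SVP in the gas phase. From B3LYP-D3(BJ)/def2-SVP to M06-2X/def2-TZVP//B3LYP-D3(BJ)/def2-SVP the barrier, counted from the separated molecules, rises by 5.8 kcal/mol; both barriers are in electronic energy in the gas phase.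

What of a third functional with that basis set, ωB97M-V/def2-TZVP? The saddle point now stands at a 25.7 kcal/mol barrier above the separated molecules, in electronic energy at ωB97M-V/def2-TZVP//B3LYP-D3(BJ)/def2-SVP in the gas phase. For the overall step the answer is a reaction energy of -28.8 kcal/mol between the separate, relaxed molecules of the two sides, in electronic energy at ωB97M-V/def2-TZVP//B3LYP-D3(BJ)/def2-SVP in the gas phase. From B3LYP-D3(BJ)/def2-SVP to ωB97M-V/def2-TZVP//B3LYP-D3(BJ)/def2-SVP the barrier, counted from the separated molecules, rises by 5.3 kcal/mol; both barriers are in electronic energy in the gas phase.

The remaining level, ωB97X-D/6-311+G(d,p), has a functional and a basis set of its own. On the same structures the calculation arrives at a 25.5 kcal/mol barrier above the separated molecules, in electronic energy at ωB97X-D/6-311+G(d,p)//B3LYP-D3(BJ)/def2-SVP in the gas phase. The overall step comes out with a reaction energy of -28.4 kcal/mol between the separate, relaxed molecules of the two sides, in electronic energy at ωB97X-D/6-311+G(d,p)//B3LYP-D3(BJ)/def2-SVP in the gas phase. From B3LYP-D3(BJ)/def2-SVP to ωB97X-D/6-311+G(d,p)//B3LYP-D3(BJ)/def2-SVP the barrier, counted from the separated molecules, rises by 5.1 kcal/mol; both barriers are in electronic energy in the gas phase.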